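On the left of `[H]/N=[C:1](\N)[C:6](=O)/[N:7]=[CH:4]/C>>C[C-:4]=[N+:7]=[C:6]=O.[H]/N=[CH:1]\N`, the imine carbon C4 bears a methyl group and the hydrogen H4, its nitrogen N7 is tied to the carbonyl carbon C6, and C6 is tied in turn to C1, a carbon with an amino group and an imino group. The bonds that change in this step: a carbon-hydrogen bond forms, a carbon-carbon bond breaks, a carbon-hydrogen bond breaks and a carbon-nitrogen single bond becomes a double bond; the members of its class, steps that start from one molecule, drawn from two public data sets and recomputed here, share this pattern. Of a structure only the changing bonds, and which of them have an atom in common, decide on membership; 9 non-hydrogen atoms is the largest member's size. The starting material, `[H]/N=[C:1](\N)[C:6](=O)/[N:7]=[CH:4]/C`, is one open-chain molecule with no formal charge: an amidine and an imine stand on either side of a carbonyl group, the amidine linked through its carbon and the imine through its nitrogen. The hydrogen on C4 is the one that changes partner: C4-H4 breaks and C1-H4 forms. C6-C1 breaks in the same step, and this splits the molecule in two. C6-N7 rises to a double bond. At the saddle point the reacting atoms C1, C6, N7, C4 and H4 form a ring of five atoms. One product is `[H]/N=[CH:1]\N`, an amidine with the former H4 on C1 in the place of the carbonyl carbon. The other is `C[C-:4]=[N+:7]=[C:6]=O`, an open chain in which C6 is now bonded to N7 and oxygen alone, N7 bears a formal positive charge, and C4, stripped of H4, bears a formal negative charge. B3LYP-D3(BJ)/def2-SVP for energies, geometries and harmonic frequencies alike, an ideal gas at 298.15 K and 1 atm; in this class one molecule passes through the saddle point, and barriers count from the minimum at the reactant end of the path. The Gibbs free energy of activation is the electronic barrier plus the changes in zero-point energy and thermal enthalpy, plus the entropy term, which is minus the temperature times the change in entropy. This step's barrier is 77.6 kcal/mol in electronic energy and 72.6 kcal/mol in free energy: a correction of -5.0 kcal/mol. Taken alone the entropy term amounts to -0.8 kcal/mol; with one molecule, translation is kept and rotation nearly so, and what changes is vibration. Among 38 steps of this class the correction runs from -7.3 kcal/mol to -3.7 kcal/mol in four cases of five, with -5.9 kcal/mol as its median; the step told here lies inside that range. With only the electronic barrier of a further step in hand: take off 5.9 kcal/mol, keep 2.2 kcal/mol as margin; at least four of five counted steps lay inside. Applied here the rule yields 71.7 kcal/mol, the calculation 72.6 kcal/mol; that leaves 0.9 kcal/mol, which is inside the margin.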